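First the forecaster pictured a six-membered ring with two nitrogens side by side. The step in question is `COc1ccccc1[C:4]1=[C:1](C(F)(F)F)[CH2:9][N:8]=[N:5][CH2:6]1>>COc1ccccc1[C:4]([C:1](C(F)(F)F)=[CH2:9])=[CH2:6].[N:8]#[N:5]`. The step drawn here, read from left to right, is a retro-Diels-Alder loss of dinitrogen from a 3,6-dihydropyridazine to a diene.

What do the structures show before anything moves? The double bond of the ring joins C4 and C1. C4 carries a methoxyphenyl group and C1 carries the trifluoromethyl group. The methylene carbons C9 and C6 tie these two atoms to N8 and N5, and the two nitrogens are joined by a double bond. On the right of the arrow the ring is gone. Two bonds break, C9-N8 and C6-N5. C9-C1 and C4-C6 rise to double bonds, C1-C4 drops to a single bond, and N5-N8 becomes the triple bond of dinitrogen.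

What should a reader of the structures make of the barrier and of the saddle point? The forecaster reasoned that six electrons would move around the ring in an allowed shift. It reasoned that dinitrogen and the conjugated diene would give the step a strong pull. The forecaster concluded that so strong a pull would make the transition state early. It argued that little bond breaking would have occurred by then. The forecaster judged that the same pull and the allowed shift should keep the barrier down.

What of the two breaking bonds? The forecaster expected both to be stretched only moderately at the saddle point. It reasoned that the methoxy-bearing aryl group on C4 would loosen C6-N5 a little further than C9-N8. It thought the trifluoromethyl group on C1 would offer less such help to C9.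

How high is the climb? The level is ωB97M-V/def2-TZVP//B3LYP-D3(BJ)/def2-SVP in the gas phase and the energies are given in electronic energy, unless something else is named; a barrier is counted from the reactant at its lowest located minimum. The calculation arrives at a barrier in electronic energy above the reactant at its lowest located minimum at ωB97M-V/def2-TZVP//B3LYP-D3(BJ)/def2-SVP in the gas phase that comes to 13.4 kcal/mol. The blind forecast of 28.0 kcal/mol for the barrier in electronic energy above the reactant at its lowest located minimum at ωB97M-V/def2-TZVP//B3LYP-D3(BJ)/def2-SVP in the gas phase came out 14.6 kcal/mol too high.

What does the step give back as a whole? Its balance comes to a reaction energy in electronic energy between the separate, relaxed molecules of the two sides at ωB97M-V/def2-TZVP//B3LYP-D3(BJ)/def2-SVP in the gas phase that comes to -34.6 kcal/mol.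

How far do the two carbon-nitrogen bonds stretch? The path opens with C9-N8 at 1.51 Å at the reactant end of the path and C6-N5 at 1.50 Å. The computed summit of the path has C9-N8 at 1.86 Å at the transition state. The forecast of 2.03 Å for C9-N8 came out 0.17 Å too long. Its partner in the ring shows C6-N5 at 1.82 Å. The forecast of 2.10 Å for C6-N5 came out 0.28 Å too long. C6-N5 at the transition state, 1.82 Å, is shorter than C9-N8, 1.86 Å.

What has become of the other bonds of the ring at that point? The bond orders are of Wiberg's kind, in the IAO basis and the charges are IAO charges, at B3LYP-D3(BJ)/def2-SVP. The two methylene ends show a bond order of 1.30 for C9-C1 at the transition state and a bond order of 1.28 for C4-C6. The central carbon pair has a bond order of 1.46 for C1-C4, and the nitrogen pair has a bond order of 2.38 for N5-N8.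

What do the atoms that part company carry? The nitrogen atoms open with N5 with a charge of -0.09 e at the reactant end of the path and N8 with a charge of -0.09 e. The same two atoms then show N5 with a charge of -0.04 e at the transition state and N8 with a charge of -0.06 e. The methylene carbons open with C9 with a charge of -0.19 e at the reactant end of the path and C6 with a charge of -0.18 e. These two then show C9 with a charge of -0.22 e at the transition state and C6 with a charge of -0.20 e.

Does the path pause on its way? The path runs in one stage. Along the path C9-N8 and C6-N5 change together, and the saddle point has a synchronicity of 0.97 at the transition state.

Where on the path does the saddle point lie? The breaking bonds give the measure, with a bond order of 0.55 for C9-N8 at the transition state and a bond order of 0.58 for C6-N5. C9-N8 stands at 42% of its change in bond order, and C6-N5 stands at 39% of its change in bond order. On average the two breaking bonds stand at 41% of their change in bond order. The blind forecast that the transition state would be early does not hold: the saddle point is central.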